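`COC(=O)[CH:8]=[N+:5]=[N-:3].COC[C:4]#[C:1]C`

An ester group sits on C8 of the diazo compound `COC(=O)[CH:8]=[N+:5]=[N-:3]`, next to the chain of N5 and N3. The alkyne `C[C:1]#[C:4]COC` carries a methoxymethyl group on C4 and a methyl group on C1. The reaction as drawn is `COC(=O)[CH:8]=[N+:5]=[N-:3].COC[C:4]#[C:1]C>>COC[C:4]1=[C:1](C)[N:3]=[N:5][C@@H:8]1C(=O)OC`. As drawn, from left to right, this step is a 1,3-dipolar cycloaddition of a diazo compound to an alkyne. Two bonds form, C8-C4 and N3-C1, and the product holds a ring of five atoms. C8-N5 drops to a single bond, and C4-C1 is a double bond in the product, while C8 is a saturated ring carbon that keeps the ester group.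

From these groups the forecaster reasoned that neither partner was strongly activated toward the other. The ester group should make C8 a poor nucleophile. Neither group on the alkyne should polarise the triple bond strongly. The forecaster expected the barrier to lie somewhat above those of additions to strongly electron-poor alkynes, and the two groups on the alkyne should add a little to it. For the reaction energy the forecaster reasoned that two pi bonds would be traded for two sigma bonds. The saturated C8 should deny the ring any extra gain, so the forecaster expected the energy of an ordinary cycloaddition to an alkyne.

How high is the saddle point? Energies are given in electronic energy at ωB97M-V/def2-TZVP//B3LYP-D3(BJ)/def2-SVP in the gas phase and a barrier is counted from the separated molecules, unless something else is named. The calculation finds a 19.8 kcal/mol barrier in electronic energy above the separated molecules at ωB97M-V/def2-TZVP//B3LYP-D3(BJ)/def2-SVP in the gas phase. The blind forecast of 19.5 kcal/mol for the barrier in electronic energy above the separated molecules at ωB97M-V/def2-TZVP//B3LYP-D3(BJ)/def2-SVP in the gas phase was 0.3 kcal/mol too low, which counts as a hit.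

What happens when the kind of energy changes? One step on from the bare value stands a 20.8 kcal/mol barrier in electronic energy with zero-point energy above the separated molecules at ωB97M-V/def2-TZVP//B3LYP-D3(BJ)/def2-SVP in the gas phase. Beyond it lies a 20.3 kcal/mol barrier in enthalpy above the separated molecules at ωB97M-V/def2-TZVP//B3LYP-D3(BJ)/def2-SVP in the gas phase. Then comes a 34.3 kcal/mol barrier in free energy (harmonic, 1 atm) above the separated molecules at ωB97M-V/def2-TZVP//B3LYP-D3(BJ)/def2-SVP in the gas phase. At B3LYP-D3(BJ)/def2-SVP in the gas phase, free energy (harmonic, 1 atm) in place of electronic energy raises the barrier, counted from the separated molecules, by 14.5 kcal/mol. The treatment of low modes after Grimme gives each vibration an entropy between that of a harmonic oscillator and that of a free rotor, closer to the rotor the softer the vibration, while zero-point energy and enthalpy stay harmonic. This treatment leads to a 34.8 kcal/mol barrier in free energy (low modes after Grimme, 1 atm) above the separated molecules at ωB97M-V/def2-TZVP//B3LYP-D3(BJ)/def2-SVP in the gas phase. The change of standard state brings a 32.4 kcal/mol barrier in free energy (harmonic, 1 M) above the separated molecules at ωB97M-V/def2-TZVP//B3LYP-D3(BJ)/def2-SVP in the gas phase. With the treatment of low modes it brings a 32.9 kcal/mol barrier in free energy (low modes after Grimme, 1 M) above the separated molecules at ωB97M-V/def2-TZVP//B3LYP-D3(BJ)/def2-SVP in the gas phase.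

From where is the barrier counted? The other starting point yields a 25.9 kcal/mol barrier in electronic energy above the complex of the two partners at ωB97M-V/def2-TZVP//B3LYP-D3(BJ)/def2-SVP in the gas phase. The same start serves for a 26.9 kcal/mol barrier in free energy (low modes after Grimme, 1 atm) above the complex of the two partners at ωB97M-V/def2-TZVP//B3LYP-D3(BJ)/def2-SVP in the gas phase. Counted from the complex of the two partners the barrier in electronic energy at B3LYP-D3(BJ)/def2-SVP in the gas phase is 8.6 kcal/mol higher than counted from the separated molecules. Keep basis-set superposition in mind: with a double-zeta basis, partners that sit close use each other's basis functions, so the complex and the saddle point both come out a few kcal/mol too low relative to the separated molecules.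

Where does the step lead? The path ends with a reaction energy of -42.9 kcal/mol in electronic energy between the minima at the two ends of the path at ωB97M-V/def2-TZVP//B3LYP-D3(BJ)/def2-SVP in the gas phase. The geometry method has a reaction energy of -38.3 kcal/mol in electronic energy between the minima at the two ends of the path at B3LYP-D3(BJ)/def2-SVP in the gas phase. The step also has a reaction energy of -50.2 kcal/mol in electronic energy between the separate, relaxed molecules of the two sides at ωB97M-V/def2-TZVP//B3LYP-D3(BJ)/def2-SVP in the gas phase. The blind forecast of -43.0 kcal/mol for the reaction energy in electronic energy between the separate, relaxed molecules of the two sides at ωB97M-V/def2-TZVP//B3LYP-D3(BJ)/def2-SVP in the gas phase was 7.2 kcal/mol too high.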